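`C[S@@:5](=[N:6]S(=O)(=O)c1ccoc1)[C:9](C)(C)[CH3:8]`

The bonds to be made and broken are H8-N6, which forms, and H8-C8 and C9-S5, which break, in the reaction `C[S@@:5](=[N:6]S(=O)(=O)c1ccoc1)[C:9](C)(C)[CH3:8]>>C[S:5][NH:6]S(=O)(=O)c1ccoc1.C[C:9](C)=[CH2:8]`. As drawn, from left to right, this step is a syn elimination of a sulfilimine over five centres, the nitrogen taking the beta hydrogen, giving an alkene and a sulfenamide. The left side holds a single molecule, the sulfilimine. Its sulfur, S5, is drawn as a stereocentre with three partners: a methyl group, the carbon C9 and, through a double bond, the nitrogen N6. C9 carries two methyl groups and the carbon C8, and C8 is drawn with three hydrogens, one of them H8. N6 bears no hydrogen on this side; its other partner is the sulfur of a sulfonyl group with two oxygens. That sulfonyl sulfur is bonded to a carbon of a furan ring, a five-membered ring with one oxygen, and a single ring carbon separates the bonded carbon from the ring oxygen on the shorter way round. The reacting atoms form a chain of five, H8, C8, C9, S5 and N6, and the new bond H8-N6 joins its two ends. The right side holds two molecules. One is the sulfenamide, in which S5 has two partners, the methyl group and N6, and is no stereocentre. The sulfur-nitrogen bond is drawn single here, and N6 has three partners: S5, the former H8 and the sulfonyl sulfur. The other is the alkene, in which C8-C9 rises to a double bond. C8 is a methylene end with two hydrogens, and C9 carries the two methyl groups.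

All energies are electronic energies in the gas phase; by reaction energy is meant the difference between the separate, relaxed molecules of the two sides; both levels are run on one set of geometries, from B3LYP-D3(BJ)/def2-SVP. This step's reaction energy reads -1.1 kcal/mol at B3LYP-D3(BJ)/def2-SVP and 3.7 kcal/mol at ωB97M-V/def2-TZVP, a shift of +4.8 kcal/mol; the two levels give the reaction energy opposite signs. Within the class, over 95 counted steps, the median shift is +4.6 kcal/mol, with eight of ten between +3.8 kcal/mol and +5.8 kcal/mol; this step is among those counted and lies inside that span. Given a further step of the class, add 4.6 kcal/mol to the value at B3LYP-D3(BJ)/def2-SVP, and the result estimates that step's reaction energy at ωB97M-V/def2-TZVP; 1.2 kcal/mol is the margin (how far that span reaches from its median); the margin tells how well the one level can stand in for the other in this class, not how accurate either is. Applied to this step, the rule turns -1.1 kcal/mol into 3.5 kcal/mol (plus 4.6 kcal/mol); at ωB97M-V/def2-TZVP the calculation gives 3.7 kcal/mol, 0.2 kcal/mol away, inside the margin; the rule aside, 4.8 kcal/mol separates the value at B3LYP-D3(BJ)/def2-SVP from the value at ωB97M-V/def2-TZVP.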